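`N#C[C:7]1=[C:2](C(F)(F)F)[C@H:3]2O[C@@H:8]1[CH:1]=[CH:9]2`

Let us begin with what the drawing gives us. C7 carries a cyano group and C2 a trifluoromethyl group, and these two carbons share a double bond. C2 is joined to C3, and C7 is joined to C8. C3 and C8 both hold the bridging oxygen, and they are also linked through C9 and C1, which share the other double bond.

We write the step out on the board: `N#C[C:7]1=[C:2](C(F)(F)F)[C@H:3]2O[C@@H:8]1[CH:1]=[CH:9]2>>N#C[C:7]#[C:2]C(F)(F)F.o1[cH:3][cH:9][cH:1][cH:8]1`.

The step drawn here, read from left to right, is a retro-Diels-Alder loss of an alkyne from a 7-oxanorbornadiene to a furan.

The bonds C3-C2 and C8-C7 break, and what remains is `N#CC#CC(F)(F)F` beside `c1ccoc1`.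

What should we make of this from the structures alone? The forecaster reasoned that opening the bicyclic skeleton and gaining furan should favour the products. It argued that trading two sigma bonds for pi bonds should cost energy, and it judged that the furan would repay that cost only in part. The forecaster concluded that the products should lie above the reactant. For the climb, the forecaster pictured a synchronous saddle point, and it expected the two withdrawing groups to ease the developing alkyne. The forecaster thought the oxygen bridge should weaken both breaking bonds through its inductive pull.

Now we fix our terms: what follows is electronic energy at ωB97M-V/def2-TZVP on geometries from B3LYP-D3(BJ)/def2-SVP in the gas phase wherever nothing else is named, with each barrier counted from the reactant at its lowest located minimum. For the saddle point of this step, the calculation gives a 38.7 kcal/mol barrier in electronic energy above the reactant at its lowest located minimum at ωB97M-V/def2-TZVP//B3LYP-D3(BJ)/def2-SVP in the gas phase.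

The blind forecast of 28.0 kcal/mol for the barrier in electronic energy above the reactant at its lowest located minimum at ωB97M-V/def2-TZVP//B3LYP-D3(BJ)/def2-SVP in the gas phase was 10.7 kcal/mol too low.

Let us walk up the ladder of energies from there. The next rung is a 36.5 kcal/mol barrier in electronic energy with zero-point energy above the reactant at its lowest located minimum at ωB97M-V/def2-TZVP//B3LYP-D3(BJ)/def2-SVP in the gas phase. Above it on our list comes a 37.0 kcal/mol barrier in enthalpy above the reactant at its lowest located minimum at ωB97M-V/def2-TZVP//B3LYP-D3(BJ)/def2-SVP in the gas phase.

The free energy of activation is the gap in free energy between the saddle point and the reactant, the quantity on which a rate constant depends.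

Our first value for it is a 35.7 kcal/mol barrier in free energy (harmonic, 1 atm) above the reactant at its lowest located minimum at ωB97M-V/def2-TZVP//B3LYP-D3(BJ)/def2-SVP in the gas phase. Treating the soft vibrations differently, we write a 35.8 kcal/mol barrier in free energy (low modes after Grimme, 1 atm) above the reactant at its lowest located minimum at ωB97M-V/def2-TZVP//B3LYP-D3(BJ)/def2-SVP in the gas phase. Changing the standard state, we have a 35.7 kcal/mol barrier in free energy (harmonic, 1 M) above the reactant at its lowest located minimum at ωB97M-V/def2-TZVP//B3LYP-D3(BJ)/def2-SVP in the gas phase and a 35.8 kcal/mol barrier in free energy (low modes after Grimme, 1 M) above the reactant at its lowest located minimum at ωB97M-V/def2-TZVP//B3LYP-D3(BJ)/def2-SVP in the gas phase.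

Where does our count start? We have a second zero to try, and it gives a 38.7 kcal/mol barrier in electronic energy above the minimum at the reactant end of the path at ωB97M-V/def2-TZVP//B3LYP-D3(BJ)/def2-SVP in the gas phase.

Where does the step lead? The path ends with a reaction energy in electronic energy between the minima at the two ends of the path at ωB97M-V/def2-TZVP//B3LYP-D3(BJ)/def2-SVP in the gas phase that comes to 19.9 kcal/mol. We also note a reaction energy in electronic energy between the minima at the two ends of the path at B3LYP-D3(BJ)/def2-SVP in the gas phase that comes to 13.4 kcal/mol. The separated products give a reaction energy in electronic energy between the separate, relaxed molecules of the two sides at ωB97M-V/def2-TZVP//B3LYP-D3(BJ)/def2-SVP in the gas phase that comes to 24.7 kcal/mol.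

The blind forecast of 10.0 kcal/mol for the reaction energy in electronic energy between the separate, relaxed molecules of the two sides at ωB97M-V/def2-TZVP//B3LYP-D3(BJ)/def2-SVP in the gas phase was 14.7 kcal/mol too low.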